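Which of the two orientations in the addition of `c1ccc([N-:8][N+:9]#[CH:7])cc1` to `O=[N+]([O-])[CH:4]=[CH2:6]` has the smaller barrier, and what distinguishes the two transition states?

In the phenyl-bearing molecule, C7 carries one hydrogen and no other group, N8 carries the phenyl group and a formal negative charge, and N9 stands between them with a formal positive charge. In the nitro-bearing molecule, the nitro group sits on C4, and C6 is a bare methylene end. C7 and N8 are the two ends that can bond to the two carbons of the double bond, and there are two ways to pair them.

C7-C4 forms and N8-C6 forms on the substituted carbon at carbon path: `c1ccc([N-:8][N+:9]#[CH:7])cc1.O=[N+]([O-])[CH:4]=[CH2:6]>>O=[N+]([O-])[C@@H:4]1[CH:7]=[N:9][N:8](c2ccccc2)[CH2:6]1`. C7-C6 forms and N8-C4 forms on the substituted carbon at nitrogen path: `c1ccc([N-:8][N+:9]#[CH:7])cc1.O=[N+]([O-])[CH:4]=[CH2:6]>>O=[N+]([O-])[C@H:4]1[N:8](c2ccccc2)[N:9]=[CH:7][CH2:6]1`. In either product, C4-C6 drops to a single bond, C7-N9 drops to a double bond and a five-membered ring has closed. In `O=[N+]([O-])[C@@H:4]1[CH:7]=[N:9][N:8](c2ccccc2)[CH2:6]1` the nitro-bearing C4 is bonded to C7, and the phenyl-bearing N8 is bonded to C6. In `O=[N+]([O-])[C@@H:4]1[CH2:6][CH:7]=[N:9][N:8]1c1ccccc1` the nitro-bearing C4 is bonded to N8 itself, and C6 is bonded to C7.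

The forecaster reasoned that the nitro group would drain electron density from the double bond. It reasoned that the main interaction would pair the filled orbital of the phenyl-bearing molecule with the empty orbital of the alkene. The forecaster thought that the filled orbital should be concentrated at C7 and that the empty orbital should be largest at C6. The forecaster argued that joining large to large would put C7 onto C6 and N8 onto C4. The forecaster judged that the other pairing would be the poorer electronic match and that its one advantage would be keeping the nitro group away from the phenyl group. The forecaster expected that the electronic preference would outweigh that advantage at a reduced margin. The forecaster expected that the substituted carbon at nitrogen path would have the lower barrier, and it guessed a size for the gap.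

For the energies, here the level is ωB97M-V/def2-TZVP//B3LYP-D3(BJ)/def2-SVP in the gas phase, energies are told in electronic energy and a barrier is measured from the separated molecules, save where something else is named. The blind forecast that the substituted carbon at nitrogen path would have the lower barrier holds: the barrier in electronic energy above the separated molecules at ωB97M-V/def2-TZVP//B3LYP-D3(BJ)/def2-SVP in the gas phase on the substituted carbon at carbon path, 1.8 kcal/mol, is higher than that on the substituted carbon at nitrogen path, -0.5 kcal/mol. On the size of the gap, the blind forecast of 3.0 kcal/mol for the gap by which the substituted carbon at nitrogen path would lie below the other, both barriers taken in electronic energy above the separated molecules at ωB97M-V/def2-TZVP//B3LYP-D3(BJ)/def2-SVP in the gas phase, came out 0.7 kcal/mol too large, which counts as a hit.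

The next question is what each transition state looks like from the inside. The new bonds need a measure, and bond orders are Wiberg bond orders in the IAO basis and charges are IAO charges, at B3LYP-D3(BJ)/def2-SVP. On both paths the reacting atoms form a ring of five atoms at the transition state. On the substituted carbon at carbon path, C7-C4 has made 23% of its change in bond order at the transition state of the substituted carbon at carbon path, and N8-C6 has made 24% of its change in bond order. N8-C6 and C7-C4 are about equally far along at the transition state of the substituted carbon at carbon path. Turning to the substituted carbon at nitrogen path, C7-C6 has made 23% of its change in bond order at the transition state of the substituted carbon at nitrogen path, and N8-C4 has made 9% of its change in bond order. For the position of the saddle point along the way, the transition state is early in both paths.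

With both transition states described, the two paths can be set side by side. As the verdict on the two, the substituted carbon at nitrogen path is favoured over the substituted carbon at carbon path, of the paths computed, and the barrier in electronic energy above the separated molecules at ωB97M-V/def2-TZVP//B3LYP-D3(BJ)/def2-SVP in the gas phase of the substituted carbon at carbon path lies 2.3 kcal/mol above that of the substituted carbon at nitrogen path.

The atoms of the dipole ends come next. The two paths are about the same in the charge on C7 and the charge on N8, all at the transition state. The two carbons of the old double bond are the place to look in addition. On the substituted carbon at carbon path they carry -0.12 e on C4 at the transition state of the substituted carbon at carbon path and -0.26 e on C6. On the substituted carbon at nitrogen path they carry -0.13 e on C4 at the transition state of the substituted carbon at nitrogen path and -0.26 e on C6.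

The two products can be compared as well. The reaction energy in electronic energy between the separate, relaxed molecules of the two sides at ωB97M-V/def2-TZVP//B3LYP-D3(BJ)/def2-SVP in the gas phase on the substituted carbon at nitrogen path, -71.5 kcal/mol, is lower than that on the substituted carbon at carbon path, -68.4 kcal/mol.

Last come the two barriers at the geometry's own level: the barrier in electronic energy above the separated molecules at B3LYP-D3(BJ)/def2-SVP in the gas phase on the substituted carbon at carbon path, -1.5 kcal/mol, is higher than that on the substituted carbon at nitrogen path, -5.6 kcal/mol.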